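In the reaction `C[NH:4][C:1]#N.C/[CH:8]=[C:6](\C)N>>C[CH:8]([C:1]#N)[C:6](C)(N)[NH:4]C`, a methyl group and a hydrogen sit on N4, which is joined to the cyano carbon C1, while the carbon-carbon double bond of the other molecule carries a methyl group and an amino group on C6, and a methyl group and a hydrogen on C8. A class here gathers steps in which the same bonds change; in this step a carbon-carbon bond forms, a carbon-nitrogen bond forms, a carbon-nitrogen bond breaks and a carbon-carbon double bond becomes a single bond; its fellow members are steps that start from two molecules, from a public data set, recomputed here. In the steps of one class the same bonds change and the same ones share an atom; the members have at most 10 non-hydrogen atoms.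

One reactant is methylcyanamide, `C[NH:4][C:1]#N`, in which a cyano group is attached through its carbon to a secondary nitrogen. The other is an enamine, `C/[CH:8]=[C:6](\C)N`, an open chain of four carbons with its double bond between the two inner carbons. Four atoms carry the bond changes: C1 and N4 from the cyanamide, C6 and C8 from the enamine. N4-C1 breaks, which splits the cyanamide into a cyano fragment and a methylamino fragment. These add to opposite ends of the double bond: C1-C8 is a new bond, N4-C6 is a new bond, and C6-C8 drops to a single bond. At the saddle point the four reacting atoms form a ring of four atoms. In the product, `C[NH:4][C:6](C)(N)[CH:8](C)[C:1]#N`, C6 bears methyl, amino and methylamino groups, and C8 bears methyl, cyano and one hydrogen.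

Gas phase, electronic energies, barriers from the separated molecules; the geometries come from B3LYP-D3(BJ)/def2-SVP. This step's barrier reads 34.8 kcal/mol at B3LYP-D3(BJ)/def2-SVP and 39.2 kcal/mol at ωB97M-V/def2-TZVP, a move by +4.4 kcal/mol. Over 217 steps of the class, computed alike, that change has a median of +3.7 kcal/mol; its middle eight tenths run from +2.1 kcal/mol to +5.5 kcal/mol: this step lies inside that span. The barrier at ωB97M-V/def2-TZVP of a next step computed alike is estimated by its barrier at B3LYP-D3(BJ)/def2-SVP with the class's median added, give or take 1.8 kcal/mol: of the steps counted, eight of ten or more bear that out. With nothing added this step's barriers at B3LYP-D3(BJ)/def2-SVP and at ωB97M-V/def2-TZVP lie 4.4 kcal/mol apart; the class's median added gives a sum of 38.5 kcal/mol, 0.7 kcal/mol away: within the allowance. The 217 steps counted include this step.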